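Read as drawn, the groups on and next to the reacting atoms are the place to begin: `O=C(C(F)(F)F)[C:2]([CH:9]=[C:6]=[O:10])=[O:7].[CH2:1]=[O:4]>>O=C(C(F)(F)F)[C:2]1=[CH:9][C:6](=[O:10])[O:4][CH2:1][O:7]1`. The step drawn here, read from left to right, is a [4+2] cycloaddition of an alpha-oxoketene with a carbonyl compound to a 1,3-dioxin-4-one.

In the alpha-oxoketene `[O:10]=[C:6]=[CH:9][C:2](=[O:7])C(=O)C(F)(F)F`, C6 is the ketene carbon, double-bonded to O10 and to C9. C9 carries one hydrogen, and its other neighbour is C2. C2 is a ketone carbon, double-bonded to O7, and its remaining neighbour lies outside the labelled atoms: a second carbonyl carbon, which bears the trifluoromethyl group. The trifluoroacetyl unit therefore stands directly on C2, next to both O7 and C9. The three fluorines stand on no reacting atom, and neither does the oxygen of that second carbonyl group. The other reactant, `[CH2:1]=[O:4]`, is formaldehyde: C1 carries two hydrogens and is double-bonded to O4, and nothing else sits on either atom.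

O7, C2, C9 and C6 make up the four-atom chain that the alpha-oxoketene brings to the new ring, and C1 and O4 are the two atoms that formaldehyde brings. Two new bonds join these pieces. O7 is joined to C1, so O7-C1 forms. O4 is joined to the ketene carbon C6, so C6-O4 forms. Each end of the chain thus takes one atom of formaldehyde. Inside the chain, C2-C9 rises to a double bond. O7-C2 drops to a single bond. C9-C6 drops to a single bond. In the formaldehyde unit, C1-O4 drops to a single bond. The drawing fixes these end points and is silent on the path between them.

The product `[O:10]=[C:6]1[CH:9]=[C:2](C(=O)C(F)(F)F)[O:7][CH2:1][O:4]1` holds every atom of both reactants. It has a six-membered ring with two ring oxygens and a methylene carbon between them. Around the ring run C2, C9, C6, O4, C1 and O7. C6 keeps O10 as a carbonyl oxygen outside the ring. C9 keeps its one hydrogen. C2 keeps the trifluoroacetyl unit and now bears O7 as well as its double bond to C9. C1 keeps its two hydrogens and now stands between O4 and O7.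

Counted from the complex of the two partners, the energies are electronic, at B3LYP-D3(BJ)/def2-SVP in the gas phase; how far a bond has come is measured by the share made of its change in Wiberg bond order from end to end of the path. The barrier comes to 3.8 kcal/mol, the reaction energy to -28.1 kcal/mol. The saddle point has O7-C1 at 2.21 Å (bond order 0.16) and C6-O4 at 2.09 Å (bond order 0.21). There the two forming bonds have come 17% of their way on the mean; in its class, 179 steps computed alike, the median is 23% and eight of ten lie between 17% and 31%: this step lies at the lower edge of that span, within a point of its end. These steps split at their median reaction energy, -23.6 kcal/mol: the more downhill half has its saddle points at a median of 21%, the other half at 26%: in this class the bonds have come less far at the saddle points of the more downhill steps; this step is of the more downhill half. Three classes computed alike, in the order of their median reaction energies, each with that median and with the median of how far the bonds have come at its saddle points: 61 steps of the kind a 1,3-dipolar cycloaddition of a nitrile sulfide to a nitrile: -51.8 kcal/mol, 19%; this step's own class, 179 steps: -23.6 kcal/mol, 23%; 35 steps of the kind a [2+2] cycloreversion of a cyclobutanone to a ketene and an alkene: +22.7 kcal/mol, 52%. Within 8 points of the median of this step's class: there lie eight of ten or more of its steps, and so much a next step of the class has to allow for; less far the more downhill that next step is.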